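Which bonds have to be made and broken in `CC[c:3]1o[cH:5][cH:2][cH:9]1.Clc1ccccc1[CH:6]=[O:4]>>CC[C@:3]12O[C@H:5]([CH:2]=[CH:9]1)[O:4][C@H:6]2c1ccccc1Cl`, the reaction of the ethyl member? C3-C6 forms and C5-O4 forms, and these two new bonds tie the five-membered ring to the aldehyde `[O:4]=[CH:6]c1ccccc1Cl`. Nothing is cleaved outright, but the double bonds still have to be accounted for. C6-O4 drops to a single bond, C3-C9 drops to a single bond, C2-C5 drops to a single bond, and C9-C2 rises to a double bond. C3 and C5 are the two carbons on either side of the ring oxygen, while C6 and O4 are the two atoms of the aldehyde group. Counting along C3, C9, C2, C5, O4 and C6, the reacting atoms form a ring of six atoms at the transition state, and the calculation has that ring size in all five members.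

What, then, differs from one member to the next? The aldehyde stays the same throughout. Only the group on C3 changes, and C3 is itself a reacting atom. The partner of the aldehyde is `CC[c:3]1[cH:9][cH:2][cH:5]o1` in the ethyl member, `CO[c:3]1[cH:9][cH:2][cH:5]o1` in the methoxy member, `CS[c:3]1[cH:9][cH:2][cH:5]o1` in the methylthio member, `Br[c:3]1[cH:9][cH:2][cH:5]o1` in the bromo member and `Cl[c:3]1[cH:9][cH:2][cH:5]o1` in the chloro member. Sorted by the atom attached to C3, they make three groups. The ethyl member has carbon there. The methoxy and methylthio members have oxygen and sulfur, each with one further carbon behind it. The bromo and chloro members have a single halogen atom.

Does this sorting tell us anything about the height of the climb? The drawing cannot answer that, and any number needs its terms fixed in advance: unless the sentence names something else, read every energy as electronic energy at ωB97M-V/def2-TZVP on geometries from B3LYP-D3(BJ)/def2-SVP in the gas phase and every barrier as measured from the separated molecules.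

Start with carbon and oxygen on C3: the barrier in electronic energy above the separated molecules at ωB97M-V/def2-TZVP//B3LYP-D3(BJ)/def2-SVP in the gas phase for the methoxy member, 23.8 kcal/mol, is higher than that for the ethyl member, 22.2 kcal/mol. The halogen pair comes next, and here the barrier in electronic energy above the separated molecules at ωB97M-V/def2-TZVP//B3LYP-D3(BJ)/def2-SVP in the gas phase for the bromo member, 23.3 kcal/mol, and that for the chloro member, 23.4 kcal/mol, are about the same. Sulfur on C3 is the case still open, and the calculation assigns it a barrier of 24.7 kcal/mol in electronic energy above the separated molecules at ωB97M-V/def2-TZVP//B3LYP-D3(BJ)/def2-SVP in the gas phase for the methylthio member. Across the five, the calculation arrives at a range of 2.5 kcal/mol between the lowest and the highest value of the barrier in electronic energy above the separated molecules at ωB97M-V/def2-TZVP//B3LYP-D3(BJ)/def2-SVP in the gas phase in the series.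

A barrier describes one point on the path, so the two ends of the step need checking as well. Where does the bicyclic product lie relative to the separate partners? For carbon on C3, the calculation has a reaction energy for the ethyl member of 0.4 kcal/mol in electronic energy between the separate, relaxed molecules of the two sides at ωB97M-V/def2-TZVP//B3LYP-D3(BJ)/def2-SVP in the gas phase. The groups joined through oxygen and sulfur come in with a reaction energy for the methoxy member of -0.7 kcal/mol in electronic energy between the separate, relaxed molecules of the two sides at ωB97M-V/def2-TZVP//B3LYP-D3(BJ)/def2-SVP in the gas phase and a reaction energy for the methylthio member of 1.8 kcal/mol in electronic energy between the separate, relaxed molecules of the two sides at ωB97M-V/def2-TZVP//B3LYP-D3(BJ)/def2-SVP in the gas phase. The two halogen members have a reaction energy for the bromo member of 0.2 kcal/mol in electronic energy between the separate, relaxed molecules of the two sides at ωB97M-V/def2-TZVP//B3LYP-D3(BJ)/def2-SVP in the gas phase and a reaction energy for the chloro member of 0.1 kcal/mol in electronic energy between the separate, relaxed molecules of the two sides at ωB97M-V/def2-TZVP//B3LYP-D3(BJ)/def2-SVP in the gas phase.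

Now the geometry, one quantity at a time. The new bond at the carbon that bears the varied group is the obvious place to begin. How long is C3-C6 at the saddle point? In rising order of the length of C3-C6 at the transition state: the ethyl member, 1.97 Å; the bromo member, 2.01 Å, and the chloro member, 2.01 Å, and the methoxy member, 2.03 Å, about the same; the methylthio member, 2.07 Å.

Does that distance go along with the barrier?

Among the five members, in every pair that differs in both, the lower barrier in electronic energy above the separated molecules at ωB97M-V/def2-TZVP//B3LYP-D3(BJ)/def2-SVP in the gas phase goes with the shorter C3-C6 distance at the transition state.

The second new bond has a distance of its own. At the other end of the closing ring, the optimised structures have C5-O4 at 1.87 Å at the transition state of the ethyl member, C5-O4 at 1.84 Å at the transition state of the bromo member and C5-O4 at 1.85 Å at the transition state of the chloro member. For the members with oxygen or sulfur on C3, they have C5-O4 at 1.82 Å at the transition state of the methoxy member and C5-O4 at 1.78 Å at the transition state of the methylthio member.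

A length is one thing and the progress of a bond is another, and progress needs a yardstick of its own. Two definitions are needed from here on: bond orders are Wiberg bond orders in the IAO basis and charges are IAO charges, at B3LYP-D3(BJ)/def2-SVP. Where on the path does the saddle point stand? The transition state is central in all five members. And which of the two new bonds has come further? For the halogen pair, C3-C6 and C5-O4 are about equally far along at the transition state of the bromo member, and at the transition state of the chloro member, C3-C6 and C5-O4 are about equally far along. Turning to oxygen and sulfur on C3, C5-O4 and C3-C6 are about equally far along at the transition state of the methoxy member, and C5-O4 and C3-C6 are about equally far along at the transition state of the methylthio member.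

One more thing has to be known about the atom that carries the group. What charge does C3 hold at the saddle point? In rising order of the charge on C3 at the transition state: the methylthio member, 0.04 e; the bromo member, 0.07 e; the chloro member, 0.13 e; the ethyl member, 0.18 e; the methoxy member, 0.35 e.

Does that charge go along with the barrier?

Among the five members, in five of the six pairs that differ in both, the lower barrier in electronic energy above the separated molecules at ωB97M-V/def2-TZVP//B3LYP-D3(BJ)/def2-SVP in the gas phase goes with the more positive charge on C3 at the transition state, in the other one with the less positive.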